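The reaction as drawn, `CC(=O)[N-:1]/[N+:4](C)=[N:7]/C.CC[C:2]#[CH:3]>>CC[C:2]1=[CH:3][N:1](C(C)=O)[N:4](C)[N:7]1C`, places an acetyl group on N1, a methyl group on each of N4 and N7, an ethyl group on C2 and a hydrogen on C3. As drawn, from left to right, this step is a 1,3-dipolar cycloaddition of an azimine to an alkyne. The azimine is an open chain of three nitrogens, N1, N4 and N7, with a formal negative charge on N1, a formal positive charge on N4 and a double bond between N4 and N7. The alkyne is terminal: C3 is its end carbon, and C2 is the inner carbon of the triple bond. Two bonds form, N7-C2 and N1-C3. The first of these joins the methyl-bearing end nitrogen to the ethyl-bearing carbon, and the second joins the acetyl-bearing nitrogen to the carbon that bears hydrogen. N7-N4 drops to a single bond. C2-C3 is a double bond in the product. The product is a five-membered ring of N1, N4, N7, C2 and C3 that carries no formal charge, and each of its nitrogens has three single bonds. The structures are the gas-phase ones throughout, and a solvent model is laid on them in single-point calculations; the level is B3LYP-D3(BJ)/def2-SVP throughout, and the kind of energy is electronic; as its zero a barrier has the separated molecules. This step has a barrier of 7.4 kcal/mol in the gas phase and one of 9.2 kcal/mol in a conductor-like polarizable continuum model of toluene; that makes a shift of +1.8 kcal/mol. In the class as counted, 406 steps, the same change of medium shifts the barrier by +2.0 kcal/mol in the median, and by +0.8 kcal/mol to +3.3 kcal/mol in eight of ten; this step is one of the counted; it lies within that span. As for a further step of this class, add 2.0 kcal/mol to its barrier in the gas phase to estimate the one in the conductor-like model of toluene, plus or minus 1.3 kcal/mol, the span's greatest distance from the median; the margin tells how well the one medium's barrier can stand in for the other's, nothing on the continuum model's accuracy; with 1.3 kcal/mol of margin on 2.0 kcal/mol, eight cases of ten share the sign of the shift, while its size runs from +0.8 kcal/mol to +3.3 kcal/mol. Taking this step as the case, 7.4 kcal/mol plus 2.0 kcal/mol is 9.4 kcal/mol; computed in the conductor-like model of toluene, the barrier is 9.2 kcal/mol; the two lie 0.2 kcal/mol apart, inside the margin; the barrier in the gas phase, left as it is, lies 1.8 kcal/mol from the value computed in the conductor-like model of toluene.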